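The forecaster could see the two structures and the bonds that change, and it knew which level and medium were asked for. It could see no number from the calculation. Partner A is `[CH2:4]=[CH:2]C`, which bears C2 and C4, and partner B is `[O:1]=[C:5](O)O`, which bears O1 and C5. C2 bears the methyl group and C5 bears two hydroxyl groups. The new bonds are C2-C5 and C4-O1, so the product holds a four-membered ring of C2, C5, O1 and C4.

How high should the climb be? The forecaster reasoned that a concerted four-centre addition would be orbitally disfavoured in its symmetric form. It reasoned that nothing would activate a plain alkene. It argued that the two hydroxyl groups should donate into the carbonyl and make C5 less electrophilic. The forecaster concluded that the barrier should lie in the range of forbidden thermal four-centre additions.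

Which new bond should be the shorter at the saddle point? The forecaster reasoned that the methyl group on C2 should stabilise positive character there. It expected O1 to attack C4 first, with C5 closing onto C2 afterwards. The forecaster pictured C4-O1 as the shorter distance at the transition state. C2-C5 was expected to stay long.

And the look of the transition state? The forecaster judged that one bond should be well along and the other mostly unformed. It reasoned that the reaction should be roughly thermoneutral to somewhat endothermic. It concluded that the transition state should be central overall.

How high is the climb in the calculation? Unless something else is named, an energy here is an electronic energy at ωB97M-V/def2-TZVP on geometries from B3LYP-D3(BJ)/def2-SVP in the gas phase, and a barrier is counted from the separated molecules. Split between the two partners, the 10.4 kcal/mol of electronic energy to distort partner A, the 28.1 kcal/mol of electronic energy to distort partner B and the electronic interaction energy of 23.7 kcal/mol between them add up to the barrier of 62.2 kcal/mol in electronic energy above the separated molecules at B3LYP-D3(BJ)/def2-SVP in the gas phase. The electronic distortion energy of partner B at B3LYP-D3(BJ)/def2-SVP in the gas phase, 28.1 kcal/mol, is larger than that of partner A, 10.4 kcal/mol. The climb itself comes to a 63.8 kcal/mol barrier in electronic energy above the separated molecules at ωB97M-V/def2-TZVP//B3LYP-D3(BJ)/def2-SVP in the gas phase. The blind forecast of 45.0 kcal/mol for the barrier in electronic energy above the separated molecules at ωB97M-V/def2-TZVP//B3LYP-D3(BJ)/def2-SVP in the gas phase came out 18.8 kcal/mol too low.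

Which pair of frontier orbitals lies closer? The gap from the HOMO of partner A to the LUMO of partner B at B3LYP-D3(BJ)/def2-SVP, 7.8 eV, is smaller than the gap from the HOMO of partner B to the LUMO of partner A at B3LYP-D3(BJ)/def2-SVP, 8.6 eV.

What do the new bonds measure at the saddle point? The optimised structure has a C2-C5 distance of 2.00 Å at the transition state. The forecast of 2.30 Å for C2-C5 came out 0.30 Å too long. For the other new bond, the calculation finds a C4-O1 distance of 1.94 Å. The forecast of 1.90 Å for C4-O1 came out 0.04 Å too short, which counts as a hit. Next come a C2-C5 distance of 1.55 Å at the product end of the path and a C4-O1 distance of 1.44 Å.

The charges are IAO charges and the bond orders are of Wiberg's kind, in the IAO basis, at B3LYP-D3(BJ)/def2-SVP. How far, then, have the bonds come? The saddle point carries C2-C5 with a bond order of 0.39 at the transition state and C4-O1 with a bond order of 0.35. Beside them stand C2-C4 with a bond order of 1.28 and C5-O1 with a bond order of 1.22. C2-C5 has made 43% of its change in bond order, and C4-O1 has made 38% of its change in bond order. The two forming bonds have made 40% of their change in bond order on average. Along the path the bonds change in one stage, with a synchronicity of 0.94 at the transition state. The two new bonds have advanced more evenly than in the forecast, which had one well along and the other mostly unformed. The blind forecast that the transition state would be central holds: this is a central transition state.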